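The propanoyl member is `CCC(=O)/[CH:8]=[CH:4]/[CH2:7][N+:2](C)(C)[O-:6]>>CCC(=O)[C@H:8]([CH:4]=[CH2:7])[O:6][N:2](C)C`, and the cyclopropyl member is `C[N+:2](C)([O-:6])[CH2:7]/[CH:4]=[CH:8]/C1CC1>>C[N:2](C)[O:6][C@@H:8](C1CC1)[CH:4]=[CH2:7]`. One class holds both reactions shown: taken from left to right as drawn, either one is a [2,3]-Meisenheimer rearrangement of an allylic amine oxide.

The same labelled atoms carry the change in both members, so one account of the bonds serves for the two. On the left-hand side of each stands an amine oxide: N2 bears two methyl groups, O6 and the allyl chain, with a positive charge on N2 and a negative charge on O6. That chain begins at the methylene carbon C7, which is joined to C4, and C4 is double-bonded to C8. On the right-hand side of each stands an uncharged molecule: N2 is bonded to O6, O6 is bonded to C8, and C8 carries a vinyl group made up of C4 and C7. C8-O6 is the new bond, and C7-N2 is lost. C4-C7 rises to a double bond, and C8-C4 drops to a single bond.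

The one group that differs sits on C8. In the propanoyl member it is the propanoyl group, attached through its carbonyl carbon; in the cyclopropyl member it is the cyclopropyl ring, attached through one ring carbon. On both sides of each reaction, that group stands directly on C8, an atom whose bonds change.

Lower means further towards the negative; at 1.0 kcal/mol or less apart, two reaction energies are too close to call; the four numbers rest on the structures optimised at B3LYP-D3(BJ)/def2-SVP; neither the kind of energy nor the medium changes: each number is an electronic reaction energy in the gas phase; right-hand side less left-hand side, taken between the reactant and the product, each at its lowest located minimum: that is either member's reaction energy.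

The propanoyl member's reaction energy at M06-2X/def2-TZVP amounts to -9.4 kcal/mol, the cyclopropyl member's to -10.9 kcal/mol; the cyclopropyl member's reaction energy is the lower of the two, by 1.5 kcal/mol.

For the reaction energy at ωB97M-V/def2-TZVP the calculation returns -10.6 kcal/mol for the propanoyl member and -12.3 kcal/mol for the cyclopropyl member; the two differ by 1.7 kcal/mol, with the cyclopropyl member the lower.

On paper, the cyclopropyl member's reaction forwards and the propanoyl member's backwards add up to an exchange, whose energy is the cyclopropyl member's reaction energy less the propanoyl member's.

The shifts from M06-2X/def2-TZVP to ωB97M-V/def2-TZVP are -1.2 kcal/mol (the propanoyl member) and -1.4 kcal/mol (the cyclopropyl member); that takes the difference from -1.5 kcal/mol to -1.7 kcal/mol: a change of 0.2 kcal/mol.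

For 128 counted pairs from 81 reactions of the class, a reaction energy shifts by 0.8 kcal/mol in the median, a difference by 0.3 kcal/mol (sizes only); eight in ten differences change by 0.5 kcal/mol at most; a lower member is named at M06-2X/def2-TZVP in 79 pairs; at ωB97M-V/def2-TZVP that member stays lower in 72, gives way in none, and the call is too close in 7; the pairs counted for the class include this pair.

On a further pair from this class, the difference at M06-2X/def2-TZVP serves as the estimate at ωB97M-V/def2-TZVP, to within 0.5 kcal/mol eight times out of ten; of the 79 ranked pairs the ranking survives in 72; single reaction energies are shifted at least twice as much, 0.8 kcal/mol against 0.3 kcal/mol in the median; whether either level is right in itself, these counts do not say.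

Carried over unchanged, this pair's difference would be off by 0.2 kcal/mol, within the 0.5 kcal/mol allowed; at M06-2X/def2-TZVP as at ωB97M-V/def2-TZVP, the lower reaction energy belongs to the cyclopropyl member.

How often such an estimate holds was counted on some computed cases of the class; for further cases it may hold less often.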